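`COC(=O)[c:8]1nc[cH:3][n:6][n:2]1.CS[C:4]#[CH:9]`

Notes on this one, groups first: a methyl ester group sits on C8, a methylthio group sits on C4, and C3 and C9 each carry one hydrogen. The step as drawn: `COC(=O)[c:8]1nc[cH:3][n:6][n:2]1.CS[C:4]#[CH:9]>>COC(=O)[c:8]1nc[cH:3][c:4](SC)[cH:9]1.[N:6]#[N:2]`.

The step drawn here, read from left to right, is a Diels-Alder reaction of a triazine or pyridazine with an alkyne in which dinitrogen leaves in the same kinetic step. From the saddle point the path followed at this level leads down to the aromatic ring and dinitrogen and passes the bicyclic adduct's geometry without stopping at a minimum.

On the left, `COC(=O)[c:8]1nc[cH:3][n:6][n:2]1` is a six-membered ring with three nitrogens. N2 and N6 are ring neighbours; C8 stands between N2 and the third, unlabelled nitrogen; C3 stands between N6 and an unlabelled ring carbon. Its partner `[CH:9]#[C:4]SC` is a terminal alkyne, with the triple bond between C4 and C9. On the right, `COC(=O)[c:8]1[cH:9][c:4](SC)[cH:3]cn1` is a pyridine: a six-membered ring with one nitrogen, the unlabelled one, in which C9 and C4 now stand where N2 and N6 stood. The other product, `[N:6]#[N:2]`, is dinitrogen, made of N2 and N6 with a triple bond between them. New on the product side are C8-C9 and C3-C4, two carbon-carbon bonds that form. Gone are C8-N2 and N6-C3: both break. In the pyridine, C4 with its sulfur stands across the ring from the nitrogen.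

Reaction energies are differences between the separate, relaxed molecules of the two sides; the comparison is of electronic energies in the gas phase; the geometries come from B3LYP-D3(BJ)/def2-SVP and stay the same at both levels. The reaction energy of this step is -107.5 kcal/mol at M06-2X/def2-TZVP, -108.4 kcal/mol at ωB97M-V/def2-TZVP: a shift of -0.9 kcal/mol. Within the class, over 156 counted steps, shifts run from -2.0 kcal/mol to -0.8 kcal/mol in eight cases of ten, with a median of -1.3 kcal/mol; this step, one of those counted, lies inside that span. For a further step in this class, the estimate of the reaction energy at ωB97M-V/def2-TZVP is the value at M06-2X/def2-TZVP less 1.3 kcal/mol, with a margin of 0.7 kcal/mol (how far that span reaches from its median); the margin is on the shift between the two levels alone, not on how accurate either level is. Applied to this step, the rule turns -107.5 kcal/mol into -108.8 kcal/mol (less 1.3 kcal/mol); the value computed at ωB97M-V/def2-TZVP is -108.4 kcal/mol, 0.4 kcal/mol away, inside the margin.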